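Read as drawn, `C=C[N:9]=[N+:1]=[N-:3].C[C:8](C)=[CH2:2]>>C=C[N:9]1[N:1]=[N:3][CH2:2][C:8]1(C)C` puts a vinyl group on N9, the substituted end of the azide's chain of three nitrogens, and two methyl groups on C8 of the alkene. As drawn, from left to right, this step is a 1,3-dipolar cycloaddition of an azide to an alkene.

The azide `C=C[N:9]=[N+:1]=[N-:3]` carries formal charges along its chain: N1, in the middle, is drawn with a positive charge and N3, the free end, with a negative charge. N3 bears no substituent. N9 is bonded to a carbon of the vinyl group on one side and doubly bonded to N1 on the other, and the carbon-carbon double bond of the vinyl group stands next to it, drawn unchanged on both sides of the arrow. The alkene `[CH2:2]=[C:8](C)C` is isobutene, a molecule of four carbons whose double bond joins C8 and C2. C8 is the disubstituted end, with its two methyl groups; C2 is a methylene end, with two hydrogens.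

Two bonds form. N9-C8 forms between the substituted nitrogen and the substituted carbon, and N3-C2 forms between the free nitrogen and the methylene end. N9-N1 drops to a single bond, and C8-C2 drops to a single bond. N1-N3 is drawn as a double bond on both sides of the arrow.

New in the product `C=C[N:9]1[N:1]=[N:3][CH2:2][C:8]1(C)C` is a ring of five atoms, three nitrogens in a row and two carbons, which carries the vinyl group on N9 and makes C8 a quaternary carbon; its structure is drawn with formal charges on none of its atoms.

Barriers from the separated molecules, in electronic energy, in the gas phase, on geometries optimised at B3LYP-D3(BJ)/def2-SVP. From B3LYP-D3(BJ)/def2-SVP to ωB97M-V/def2-TZVP this step's barrier goes from 13.8 kcal/mol to 20.9 kcal/mol: by +7.1 kcal/mol. Among the 443 steps of its class computed alike the median move is +6.3 kcal/mol; between +5.4 kcal/mol and +7.2 kcal/mol lie eight of ten: this step lies inside that span. Add the class's median to a barrier at B3LYP-D3(BJ)/def2-SVP: in eight of ten or more of these steps the sum lay within 0.9 kcal/mol of the barrier at ωB97M-V/def2-TZVP; on a next step of the class allow for as much. For this step too the sum came within the allowance: 20.1 kcal/mol, 0.8 kcal/mol from its barrier at ωB97M-V/def2-TZVP.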